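Start with what you can read off the drawing, the groups at the reacting atoms: `C[Si](C)(C)[C:8]1=[CH:10][CH:4]=[CH:3][CH2:6][CH2:5]1.Cl[C:11]#[CH:13]>>C[Si](C)(C)[c:8]1[cH:10][cH:4][cH:3][cH:6][cH:5]1.Cl[CH:11]=[CH2:13]`. As drawn, from left to right, this step is a transfer of two hydrogens from a cyclohexadiene to an alkyne, drawn as one step. What sits at those atoms? In the six-membered ring of `C[Si](C)(C)[C:8]1=[CH:10][CH:4]=[CH:3][CH2:6][CH2:5]1` you find two neighbouring methylene carbons, C5 and C6. C5 is bonded to C8, the ring carbon that carries the trimethylsilyl group and has a double bond to C10. C6 is bonded to C3, a ring carbon with one hydrogen and a double bond to C4. The partner is `[CH:13]#[C:11]Cl`, and you can tell its two alkyne carbons apart: C11 bears chlorine, C13 bears hydrogen. Which bonds change? Two bonds break, one at each methylene carbon: C5-H5 breaks, and H6-C6 breaks. Two bonds form at the alkyne: H5-C11 forms, and H6-C13 forms. C13-C11 drops to a double bond, and C6-C5 gains double-bond character. What is new at the end? In `C[Si](C)(C)[c:8]1[cH:10][cH:4][cH:3][cH:6][cH:5]1` you have a benzene ring, where C5 and C6 each bear one hydrogen. In `[CH2:13]=[CH:11]Cl` C11 bears chlorine and the former H5, and C13 bears the former H6 beside its own hydrogen. Measured from the separated molecules, the two barriers share one level, B3LYP-D3(BJ)/def2-SVP, which also gave geometries and harmonic frequencies; each gas counts as ideal, 1 atm, 298.15 K; in this class two molecules meet at the saddle point. A Gibbs free energy of activation adds to the electronic barrier the changes in zero-point energy, thermal enthalpy and, times minus the temperature, entropy. +8.6 kcal/mol: that is the correction of this step, whose barrier is 20.3 kcal/mol in electronic energy and 28.9 kcal/mol in free energy. Taken alone the entropy term amounts to +11.9 kcal/mol; joining two freely moving molecules into one unit at the saddle point trades translation and rotation for vibration. A median correction of +7.6 kcal/mol comes from 46 counted steps of the class; the range +7.1 kcal/mol to +9.1 kcal/mol covers four of five; the step told here lies inside that range. For a further step of the class: its electronic barrier plus 7.6 kcal/mol, margin 1.5 kcal/mol: enough in at least four of five counted steps. 20.3 kcal/mol plus 7.6 kcal/mol makes 27.9 kcal/mol; computed: 28.9 kcal/mol; the gap, 1.0 kcal/mol, lies inside the margin. This step's electronic barrier is better taken from ωB97M-V/def2-TZVP, which on the same geometries gives 32.8 kcal/mol.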